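As drawn in `[H]/[N:2]=[C:1](C)\N=[C:4](\C)[CH:7](C)[NH2:6]>>[H]/[N:6]=[CH:7]\C.C[C:1]1([NH2:2])N=[C:4]1C`, a methyl group sits on each of C1, C4 and C7, C7 also bears a hydrogen and the amino nitrogen N6, and N2 is an imine nitrogen with one hydrogen.

A carbon-carbon bond forms, a hydrogen-nitrogen bond forms, a carbon-carbon bond breaks, a hydrogen-nitrogen bond breaks, a carbon-nitrogen single bond becomes a double bond and a carbon-nitrogen double bond becomes a single bond: this pattern the step shares with the other members of its class, steps that start from one molecule, all from two public data sets, all recomputed at one level. Of a structure only the changing bonds, and which of them have an atom in common, decide on membership; 10 non-hydrogen atoms is the largest member's size.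

The reactant is an open chain: N2 is double-bonded to C1, a further nitrogen is singly bonded to C1 and double-bonded to C4, and C4 is singly bonded to C7. H6 is one of the two hydrogens on N6. C7-C4 breaks and C7-N6 rises to a double bond, which gives a separate molecule, an imine of two carbons whose nitrogen N6 bears one hydrogen. N6-H6 breaks, N2-H6 forms, and C1-N2 drops to a single bond, which makes N2 an amino nitrogen with two hydrogens. C4-C1 forms and closes a three-membered ring of C1, C4 and the nitrogen between them, and C1 now bears a methyl group and the amino group. At the saddle point the reacting atoms C1, N2, H6, N6, C7 and C4 form a ring of six atoms.

B3LYP-D3(BJ)/def2-SVP, gas phase, for energies, geometries and harmonic frequencies alike; in this class one molecule passes through the saddle point, and both barriers count from the minimum at the reactant end of the path. To the electronic barrier is added the change in zero-point energy, the energy that a molecule's vibrations keep even at absolute zero. For this step the calculation gives 74.1 kcal/mol in electronic energy and 69.3 kcal/mol with zero-point energy: its correction is -4.8 kcal/mol. Four in five of 39 counted steps of the class show a correction from -4.8 kcal/mol to -2.6 kcal/mol, median -3.5 kcal/mol; this step's correction lies at the lower end of that range. An estimate for a further step of the class: its electronic barrier with 3.5 kcal/mol taken off, give or take 1.3 kcal/mol; at least four counted steps in five bear that out. On this step the rule predicts 70.6 kcal/mol, the calculation finds 69.3 kcal/mol, 1.3 kcal/mol away, inside the margin.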